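`N#CC[N:6]=[N+:4]=[N-:5].CO[C:3](C)=[CH2:7]`

Two new single bonds have to be made, and two drawn double bonds have to give way. N6-C3 forms and N5-C7 forms. N6-N4 drops to a single bond, and C3-C7 drops to a single bond. Nothing falls apart in the process: atoms that are neighbours in the starting materials remain neighbours in the product.

The azide is `N#CCN=[N+]=[N-]`, with labels `N#CC[N:6]=[N+:4]=[N-:5]`. Its three nitrogens form a chain. N6 is the inner end of that chain and carries the cyanomethyl group, a methylene with the cyano group on it. N4 is the middle nitrogen, with the formal positive charge, and N5 is the outer end, with the formal negative charge and no substituent.

The alkene is `C=C(C)OC`, with labels `CO[C:3](C)=[CH2:7]`. Its two carbons are unlike. C3 bears a methoxy group and a methyl group, and C7 is a methylene end with two hydrogens. The substituted carbon is thus joined to the substituted nitrogen, and the methylene end to the bare nitrogen end.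

The whole change as drawn is `N#CC[N:6]=[N+:4]=[N-:5].CO[C:3](C)=[CH2:7]>>CO[C@:3]1(C)[N:6](CC#N)[N:4]=[N:5][CH2:7]1`. The product, `CO[C@@:3]1(C)[CH2:7][N:5]=[N:4][N:6]1CC#N`, is a triazoline, a ring of five atoms. Going round it, the order is C3, N6, N4, N5, C7. The three nitrogens lie in a row, and N4 and N5 share the one double bond of the ring. The cyanomethyl group stays on N6, now a ring nitrogen with three single bonds. The methoxy group and the methyl group stay on C3, now a ring carbon that also bonds to N6 and C7. It holds four different groups and is drawn as a stereocentre. C7 is the ring methylene, between C3 and N5.

47 reactions that we have computed ourselves make up a card of this reaction's class: each, as drawn, a 1,3-dipolar cycloaddition of an azide to an alkene, each with a path that joins its two ends; all of them are computed here along the path that bonds the substituted carbon of the alkene to the substituted nitrogen of the azide, and pair an azide with a 1,1-disubstituted alkene. At ωB97M-V/def2-TZVP//B3LYP-D3(BJ)/def2-SVP in the gas phase, all energies are electronic; a barrier counts from the separated molecules. On the card the middle eight tenths of the barriers run from 16.1 kcal/mol to 21.1 kcal/mol, around a median of 18.1 kcal/mol. How far such an estimate carries, the members show: left out in turn and given the median of the others, they are missed by 2.1 kcal/mol on the mean; for 57% of them the estimate lies within two kcal/mol. For this reaction the estimate, the median of the other members, is 18.3 kcal/mol. Computed for this reaction itself, the barrier is 18.1 kcal/mol. Among the card's barriers this one lies inside the span that holds eight of ten. The estimate came out 0.2 kcal/mol too high, a miss smaller than the card's mean error of 2.1 kcal/mol. At the saddle point, N6-C3 measures 2.15 Å to 2.27 Å in eight of ten of the card's reactions, 2.20 Å by the card's estimate and 2.34 Å in the calculation; N5-C7 measures 1.99 Å to 2.12 Å in eight of ten of the card's reactions, 2.06 Å by the card's estimate and 2.05 Å in the calculation. Judged by how far the bond changes have come, the transition state is early.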